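B: How high is the barrier of this step?

A: Read the structures with me. The reaction as drawn is `O=C(/[CH:1]=[CH:9]/c1ccc(cc1)SC)c1cccs1.C1[CH:3]=[CH:4][CH:5]=[CH:6]1.FC(c1cc(NC(Nc2cc(cc(c2)C(F)(F)F)C(F)(F)F)=S)cc(c1)C(F)(F)F)(F)F>>c1(C([C@@H:1]2[C@@H:9](c3ccc(SC)cc3)[C@H:6]3C[C@@H:3]2[CH:4]=[CH:5]3)=O)cccs1.N(C(=S)Nc1cc(cc(c1)C(F)(F)F)C(F)(F)F)c1cc(C(F)(F)F)cc(C(F)(F)F)c1`. Read left to right, the step is a Diels-Alder reaction of an unsaturated carbonyl compound with a thiourea beside it.

B: Which bonds have to change?

A: C9-C6 and C1-C3 form. C9-C1 falls to a single bond, as do C6-C5 and C4-C3, and C5-C4 becomes a double bond.

B: What sits on the reacting atoms?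

A: C9 carries the phenyl ring with its methylthio group para. C1 carries the carbonyl group, which links on to the thiophene ring. C3 and C6 are each joined to the methylene carbon of their ring. The diaryl thiourea stands unchanged on both sides of the arrow.

B: C9 and C1 carry different groups. Do C9-C6 and C1-C3 have one length at the transition state, or does one of them stand shorter? A neural network potential named OrbMol v2 produced both geometries and energies. The potential approximates ωB97M-V/def2-TZVPD. A small network taught on similar steps at the potential's target DFT level corrected geometries and energies alike.

A: C9-C6 at the saddle point, 2.07 Å, is shorter than C1-C3, 2.37 Å. The product has C9-C6 at 1.57 Å at the end of the path and C1-C3 at 1.57 Å at the path's product end.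

B: How much bond does each new pair carry at the transition state?

A: Here GFN2-xTB provided the bond orders, of Wiberg's kind. The calculation shows C9-C6 with a bond order of 0.39 in the transition state and C1-C3 with a bond order of 0.22.

B: And the bonds of the alkene and the diene?

A: The alkene of the substrate shows C9-C1 with a bond order of 1.38. The ring of the cyclopentadiene shows C6-C5 with a bond order of 1.42, C5-C4 with a bond order of 1.39 and C4-C3 with a bond order of 1.51.

B: Now the height.

A: For the energies, counting starts at the starting minimum, in gas-phase electronic energy; at the reactant end the molecules form one complex. This step has a barrier of 17.2 kcal/mol. A single arrangement and conformer of the partners was followed, and a lower one is not ruled out.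

B: And where does it finish?

A: The computation shows a -20.1 kcal/mol reaction energy, between the minima at either end, with the products still together as one complex. Not drawn is a hydrogen bond at all three points, from a hydrogen on nitrogen of the diaryl thiourea to a carbonyl oxygen. The carbonyl group on the alkene lies under the diene (endo), and the other approach is not told here.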